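Exam question: for the step `C=C[N:9]=[N+:1]=[N-:2].COC[C:7](C)=[CH2:5]>>C=C[N:9]1[N:1]=[N:2][CH2:5][C@@:7]1(C)COC`, how far does the barrier differ from level to level when the geometries stay the same?

The ring of atoms in which the bonds change has five members at the saddle point: N9, N1, N2, C5 and C7. N9 is one end of the azide chain and carries the ethenyl group. N2 is the other end of that chain. C7 carries a methyl group and a methoxymethyl group, and C5 is the methylene end of the alkene. Two bonds form, N9-C7 and N2-C5. C7-C5 drops to a single bond, and N9-N1 drops to a single bond. The step drawn here, read from left to right, is a 1,3-dipolar cycloaddition of an azide to an alkene.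

The saddle point and the minima on both sides were optimised at B3LYP-D3(BJ)/def2-SVP, and every other level here is a single point on those geometries. What does each of the other levels do to the barrier? How high is the barrier at each? And what is the reaction energy at each?

Throughout, energies are given in electronic energy at B3LYP-D3(BJ)/def2-SVP in the gas phase and a barrier is counted from the separated molecules, unless something else is named.

The first move changes the basis set alone: going from B3LYP-D3(BJ)/def2-SVP to B3LYP-D3(BJ)/6-31G(d)//B3LYP-D3(BJ)/def2-SVP, in electronic energy in the gas phase, lowers the barrier, counted from the separated molecules, by 1.4 kcal/mol. The next move removes the dispersion term: going from B3LYP-D3(BJ)/def2-SVP to B3LYP/def2-SVP//B3LYP-D3(BJ)/def2-SVP, in electronic energy in the gas phase, raises the barrier, counted from the separated molecules, by 7.2 kcal/mol. With both of those changes made, going from B3LYP-D3(BJ)/def2-SVP to B3LYP/6-31G(d)//B3LYP-D3(BJ)/def2-SVP, in electronic energy in the gas phase, raises the barrier, counted from the separated molecules, by 5.8 kcal/mol. A move to another functional and another basis set comes next: going from B3LYP-D3(BJ)/def2-SVP to PBE0-D3(BJ)/def2-TZVP//B3LYP-D3(BJ)/def2-SVP, in electronic energy in the gas phase, raises the barrier, counted from the separated molecules, by 3.4 kcal/mol. The series closes with a further functional on that basis set: going from B3LYP-D3(BJ)/def2-SVP to ωB97M-V/def2-TZVP//B3LYP-D3(BJ)/def2-SVP, in electronic energy in the gas phase, raises the barrier, counted from the separated molecules, by 6.8 kcal/mol.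

Now the barriers themselves, in the same sequence. The geometry's own level has a barrier that comes to 13.4 kcal/mol above the separated molecules, in electronic energy at B3LYP-D3(BJ)/def2-SVP in the gas phase. With the basis set changed, the calculation has a barrier that comes to 12.0 kcal/mol above the separated molecules, in electronic energy at B3LYP-D3(BJ)/6-31G(d)//B3LYP-D3(BJ)/def2-SVP in the gas phase. With the dispersion term removed, the step has a barrier that comes to 20.6 kcal/mol above the separated molecules, in electronic energy at B3LYP/def2-SVP//B3LYP-D3(BJ)/def2-SVP in the gas phase. With both changes made, the step has a barrier that comes to 19.2 kcal/mol above the separated molecules, in electronic energy at B3LYP/6-31G(d)//B3LYP-D3(BJ)/def2-SVP in the gas phase. The fourth single point has a barrier that comes to 16.8 kcal/mol above the separated molecules, in electronic energy at PBE0-D3(BJ)/def2-TZVP//B3LYP-D3(BJ)/def2-SVP in the gas phase. The fifth has a barrier that comes to 20.2 kcal/mol above the separated molecules, in electronic energy at ωB97M-V/def2-TZVP//B3LYP-D3(BJ)/def2-SVP in the gas phase.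

The reaction energies come in the same sequence of levels. The geometry's own level has a -29.4 kcal/mol reaction energy between the separate, relaxed molecules of the two sides, in electronic energy at B3LYP-D3(BJ)/def2-SVP in the gas phase. The first single point has a -30.4 kcal/mol reaction energy between the separate, relaxed molecules of the two sides, in electronic energy at B3LYP-D3(BJ)/6-31G(d)//B3LYP-D3(BJ)/def2-SVP in the gas phase. The second has a -22.7 kcal/mol reaction energy between the separate, relaxed molecules of the two sides, in electronic energy at B3LYP/def2-SVP//B3LYP-D3(BJ)/def2-SVP in the gas phase. The third has a -23.7 kcal/mol reaction energy between the separate, relaxed molecules of the two sides, in electronic energy at B3LYP/6-31G(d)//B3LYP-D3(BJ)/def2-SVP in the gas phase. The fourth has a -31.3 kcal/mol reaction energy between the separate, relaxed molecules of the two sides, in electronic energy at PBE0-D3(BJ)/def2-TZVP//B3LYP-D3(BJ)/def2-SVP in the gas phase. The fifth has a -31.5 kcal/mol reaction energy between the separate, relaxed molecules of the two sides, in electronic energy at ωB97M-V/def2-TZVP//B3LYP-D3(BJ)/def2-SVP in the gas phase.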